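A: Start with what the forecaster could see. It had the two structures, `C[C@H]1C=CNC1=O` and `C[C@H]1C[C-]=[NH+]C1=O`, the list of bonds that change, the method and the medium. It had no energy, no length, no bond order from the calculation.

B: And what do the drawings show on their own?

A: A five-membered ring that holds a nitrogen next to a carbonyl group, with a double bond between two of the remaining ring carbons. With labels the step is `C[C@@H]1C(=O)[NH:6][CH:7]=[CH:1]1>>C[C@@H]1C(=O)[NH+:6]=[C-:7][CH2:1]1`. H7 sits on C7, the carbon joined to N6. C7-H7 breaks and C1-H7 forms. The three reacting atoms make a ring of three at the saddle point. In the product C7 is drawn with a negative formal charge and N6 with a positive one.

B: How did the forecaster get from there to a barrier?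

A: The forecaster reasoned that the product gives up the ring double bond. It reasoned that N6 would have to support the bare carbon C7 while the carbonyl group would still claim the same lone pair. The product was therefore expected to lie high above the reactant. For a hydrogen moving between two neighbouring carbons, the forecaster held that the barrier should stand clearly above that product energy.

B: And the geometry?

A: The forecaster pictured H7 bridging the two carbons with both partial bonds stretched. Since it expected a steep climb, it expected a late transition state. The forming bond should then be the shorter of the two, and the breaking bond should be the longer one.

B: Now the calculation. What does the saddle point look like?

A: The calculation gives lengths of 1.36 Å for C1-H7 and 1.30 Å for C7-H7 at the transition state. The guess that the forming bond would be shorter than the breaking one does not hold. For reference, the path starts with C7-H7 measuring 1.09 Å at the reactant end of the path and finishes with C1-H7 measuring 1.11 Å at the product end of the path.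

B: How far along are the two bonds to hydrogen in electronic terms?

A: A convention is needed here: the bond orders are of Wiberg's kind, in the IAO basis and the charges are IAO charges, at B3LYP-D3(BJ)/def2-SVP. The calculation gives C1-H7 with a bond order of 0.42 at the transition state and C7-H7 with a bond order of 0.49. As a summary of both, on average the two forming and breaking bonds stand at 47% of their change in bond order.

B: Does the carbon skeleton take part at that point?

A: The calculation finds C1-C7 with a bond order of 1.45 and C7-N6 with a bond order of 1.18. On the course of the path, along the path the bonds change in one stage.

B: Does charge gather on C7?

A: The calculation puts a charge of -0.05 e on C7 at the reactant end of the path, and then a charge of -0.21 e on C7 at the transition state.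

B: Then the energies. What is the convention?

A: For what comes next, energies are given in electronic energy at ωB97M-V/def2-TZVP//B3LYP-D3(BJ)/def2-SVP in the gas phase, unless something else is named, and a barrier is counted from the minimum at the reactant end of the path. The calculation gives a barrier of 59.4 kcal/mol in electronic energy above the minimum at the reactant end of the path at ωB97M-V/def2-TZVP//B3LYP-D3(BJ)/def2-SVP in the gas phase. The product side comes with a reaction energy of 33.5 kcal/mol in electronic energy between the minima at the two ends of the path at ωB97M-V/def2-TZVP//B3LYP-D3(BJ)/def2-SVP in the gas phase.

B: Take the guesses one at a time. The height of the climb?

A: On the energy, the blind forecast of 78.0 kcal/mol for the barrier in electronic energy above the minimum at the reactant end of the path at ωB97M-V/def2-TZVP//B3LYP-D3(BJ)/def2-SVP in the gas phase came out 18.6 kcal/mol too high.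

B: The position of the saddle point?

A: On that point, the blind forecast that the transition state would be late does not hold: the transition state is central.

B: The forming bond?

A: For the new bond to hydrogen, the blind forecast of 1.32 Å for C1-H7 at the transition state came out 0.04 Å too short, which counts as a hit.

B: And the breaking one?

A: For the old bond to hydrogen, the forecast of 1.38 Å for C7-H7 came out 0.08 Å too long, which counts as a hit.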